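`C[N+:1]([C-:8](c1ccccc1F)[CH:2]=[CH2:3])=[CH2:5]>>C[N:1]1[C:8](c2ccccc2F)=[CH:2][CH2:3][CH2:5]1`

`C[N+:1]([C-:8](c1ccccc1)[CH:2]=[CH2:3])=[CH2:5]>>C[N:1]1[C:8](c2ccccc2)=[CH:2][CH2:3][CH2:5]1`

As drawn, from left to right, either reaction is a 1,5-electrocyclisation of a C-vinyl azomethine ylide.

Same core in the 2-fluorophenyl member and the phenyl member: N1 carries a methyl group, a double bond to the methylene carbon C5 and a single bond to C8, with a formal positive charge on N1 and a formal negative charge on C8. C8 also holds a vinyl unit, C2 double-bonded to the methylene carbon C3, so the open chain runs C5, N1, C8, C2, C3. One new bond forms, C3-C5, and it closes the ring; no bond breaks. In the same step N1-C5 drops to a single bond, C2-C3 drops to a single bond and C8-C2 rises to a double bond. The one change is the aryl group on C8: the 2-fluorophenyl member has a fluorine on the ring carbon adjacent to the one bonded to C8, and the phenyl member has a hydrogen there. C8 is no end of C3-C5: C2 separates it from C3, and N1 separates it from C5. It is an end of C8-C2. Each product is a neutral five-membered ring of one nitrogen and four carbons, a cyclic enamine with the methyl group on the nitrogen and the aryl group at one end of the ring double bond.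

For either member a barrier is the height above the reactant at its lowest located minimum; the kind of energy and the level stay the same throughout: electronic energy, at B3LYP-D3(BJ)/def2-SVP; a gap is called only where it is larger than 1.0 kcal/mol; one set of geometries, from the gas phase, serves both media.

For the 2-fluorophenyl member the barrier in the gas phase is 12.0 kcal/mol, for the phenyl member it is 10.5 kcal/mol; the phenyl member's is the lower by 1.5 kcal/mol.

In a conductor-like polarizable continuum model of acetonitrile the barrier is 11.8 kcal/mol for the 2-fluorophenyl member and 10.5 kcal/mol for the phenyl member: the phenyl member has the lower one, by 1.3 kcal/mol.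

With the change of medium the 2-fluorophenyl member's barrier moves by -0.2 kcal/mol and the phenyl member's by 0.0 kcal/mol: the gap (the phenyl member's barrier less the 2-fluorophenyl member's) goes from -1.5 kcal/mol to -1.3 kcal/mol and so moves by 0.2 kcal/mol.

With 123 pairs of 79 reactions of this class counted, the same change of medium moves a barrier by 0.3 kcal/mol in the median and a pair's gap by 0.2 kcal/mol, sizes without sign; eight of ten gaps move by 1.0 kcal/mol or less; among the 61 pairs with a called gap in the gas phase the order is the same in the conductor-like model of acetonitrile for 44, the other way round for none and too close to call for 17; this pair is one of those counted.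

As for a further pair of this class, carry the gap over from the gas phase to the conductor-like model of acetonitrile unchanged and allow 1.0 kcal/mol, which covers eight cases of ten; the barriers themselves move somewhat further: 0.3 kcal/mol in the median against 0.2 kcal/mol, less than twice as far; these numbers leave aside how near the continuum model comes to the truth.

For this pair the gap's move is 0.2 kcal/mol: within the 1.0 kcal/mol of eight in ten; and the order stands: the lower barrier is the phenyl member's in the gas phase and in the conductor-like model of acetonitrile.

How often such an estimate holds was counted on some computed cases of the class; for further cases it may hold less often.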